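Start with the drawing, `C/[C:7](=[CH:8]/[C:9](c1c(F)c(F)c(F)c(F)c1F)=[O:6])[O:2][SiH3:1]>>C[C:7](/[CH:8]=[C:9](/c1c(F)c(F)c(F)c(F)c1F)[O:6][SiH3:1])=[O:2]`: a methyl group sits on C7, a lone hydrogen on C8 and a pentafluorophenyl ring on C9. The step drawn here, read from left to right, is a 1,5-shift of a silyl group between the two oxygens of a silyl enol ether of a 1,3-dicarbonyl compound.

On the left, C7 carries the methyl group, O2 and a double bond to C8. O2 in turn carries the silyl group, whose silicon, Si1, has three hydrogens and no other substituent. That end is the silyl enol ether. C8 links it to C9, which carries the aryl ring and a double bond to O6, so that end is an aryl ketone. The aryl ring has six carbons and fluorine on all five of its free positions: two ortho, two meta and one para to C9. None of its bonds changes in the drawing. Three carbons, C7, C8 and C9, stand between O2 and O6. No atom carries a formal charge on either side.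

Reading from left to right, O2-Si1 breaks and O6-Si1 forms. C7-O2 rises to a double bond and C8-C7 drops to a single bond. C9-C8 rises to a double bond and O6-C9 drops to a single bond. The hydrogen on C8, the methyl group on C7 and the three hydrogens on Si1 stay where they are. New in the product, O6 bears the silyl group, C9 holds the aryl ring, O6 and the double bond to C8, and C7 is the carbonyl carbon of a methyl ketone, with O2 as its oxygen.

Geometries from B3LYP-D3(BJ)/def2-SVP; on them electronic energies in the gas phase, barriers from the reactant at its lowest located minimum. Between B3LYP-D3(BJ)/def2-SVP and ωB97M-V/def2-TZVP this step's barrier moves by +0.3 kcal/mol: from 5.6 kcal/mol to 5.9 kcal/mol. Over 96 steps of the class, computed alike, that change has a median of +0.1 kcal/mol; its middle eight tenths run from -0.4 kcal/mol to +0.6 kcal/mol: this step lies inside that span. A small median move, +0.1 kcal/mol: what counts on a next step of this class computed alike is the allowance, 0.5 kcal/mol around the barrier at B3LYP-D3(BJ)/def2-SVP with the median added: it held in eight of ten or more of these steps. On this step itself 5.6 kcal/mol with the median added gives 5.7 kcal/mol, 0.2 kcal/mol from the 5.9 kcal/mol at ωB97M-V/def2-TZVP: within that allowance; without the median added the miss is 0.3 kcal/mol; this step is one of the 96 steps counted.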